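Student: Which way round do these two molecules add to each other, and how high is the barrier each way?

Tutor: Let us begin with the drawings. In `C[N+:4](=[CH2:2])[N-:8]C(=O)C(F)(F)F` the methylene carbon C2 is double-bonded to N4, which carries a methyl group and the formal positive charge. N4 is also bonded to N8, which carries the formal negative charge and a trifluoroacetyl group. In `C1CC1[C:1]#[CH:7]` a triple bond joins C1 and C7; C1 carries a cyclopropyl ring, and C7 carries a single hydrogen. C2 and N8 are the two ends of one molecule, C1 and C7 are the two ends of the other, and they can pair up in two ways.

The path named substituted carbon at carbon joins C2 to the ring-bearing C1 and N8 to C7: `C[N+:4](=[CH2:2])[N-:8]C(=O)C(F)(F)F.C1CC1[C:1]#[CH:7]>>C[N:4]1[CH2:2][C:1](C2CC2)=[CH:7][N:8]1C(=O)C(F)(F)F`. Here C2-C1 forms and N8-C7 forms, giving `CN1CC(C2CC2)=CN1C(=O)C(F)(F)F`. The path named substituted carbon at nitrogen swaps the partners: `C[N+:4](=[CH2:2])[N-:8]C(=O)C(F)(F)F.C1CC1[C:1]#[CH:7]>>C[N:4]1[CH2:2][CH:7]=[C:1](C2CC2)[N:8]1C(=O)C(F)(F)F`. Here C2-C7 forms and N8-C1 forms, giving `C[N:4]1[CH2:2][CH:7]=[C:1](C2CC2)[N:8]1C(=O)C(F)(F)F`. Each product holds a five-membered ring with a carbon-carbon double bond in it. The two products differ in where the cyclopropyl ring stands: beside the ring methylene in one, beside the nitrogen bearing the trifluoroacetyl group in the other. Both paths share two further changes as drawn: C2-N4 drops to a single bond, and C1-C7 drops to a double bond.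

What might one expect from these structures alone? The forecaster reasoned that the trifluoroacetyl group would pull electron density out of N8 and tie up its lone pair in the carbonyl. The forecaster judged that N8 would be a weak nucleophile, and that C2 would be the reactive end. The forecaster thought that the cyclopropyl group would act as a mild donor on the alkyne. It reasoned that both frontier orbitals would be concentrated on C7. The forecaster pictured C2 attacking C7 in the lead, and it expected the trailing bond from N8 to close onto C1. The cyclopropyl group should stabilise the partial charge building up at C1. The opposite pairing would set C2 against the smaller coefficient at C1, and it would place the cyclopropyl group where it could not help. The forecaster expected that the substituted carbon at nitrogen path would have the lower barrier, and it guessed a size for the gap.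

Unless the sentence names something else, read every energy as electronic energy at ωB97M-V/def2-TZVP on geometries from B3LYP-D3(BJ)/def2-SVP in the gas phase and every barrier as measured from the separated molecules. The two barriers: the blind forecast that the substituted carbon at nitrogen path would have the lower barrier holds: the barrier in electronic energy above the separated molecules at ωB97M-V/def2-TZVP//B3LYP-D3(BJ)/def2-SVP in the gas phase on the substituted carbon at nitrogen path, 9.9 kcal/mol, is lower than that on the substituted carbon at carbon path, 13.7 kcal/mol. The blind forecast of 2.0 kcal/mol for the gap by which the substituted carbon at nitrogen path would lie below the other, both barriers taken in electronic energy above the separated molecules at ωB97M-V/def2-TZVP//B3LYP-D3(BJ)/def2-SVP in the gas phase, came out 1.8 kcal/mol too small, which counts as a hit.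

Now go to the saddle points and look at the forming bonds. Bond orders are Wiberg bond orders in the IAO basis and charges are IAO charges, at B3LYP-D3(BJ)/def2-SVP. The optimised structures show lengths of 2.20 Å for C2-C1 and 2.30 Å for N8-C7 at the transition state of the substituted carbon at carbon path. The other path has lengths of 2.03 Å for C2-C7 and 2.74 Å for N8-C1 at the transition state of the substituted carbon at nitrogen path, and there C2-C7 is further along than N8-C1 at the transition state of the substituted carbon at nitrogen path. The transition state is early in both paths.

Set the two paths side by side once more: the barrier in electronic energy above the separated molecules at ωB97M-V/def2-TZVP//B3LYP-D3(BJ)/def2-SVP in the gas phase of the substituted carbon at nitrogen path lies 3.8 kcal/mol below that of the substituted carbon at carbon path. The substituted carbon at nitrogen path is favoured over the substituted carbon at carbon path, of the paths computed. On the product side, the reaction energy in electronic energy between the separate, relaxed molecules of the two sides at ωB97M-V/def2-TZVP//B3LYP-D3(BJ)/def2-SVP in the gas phase on the substituted carbon at carbon path, -58.0 kcal/mol, is higher than that on the substituted carbon at nitrogen path, -59.2 kcal/mol. One more pair of barriers belongs here: the barrier in electronic energy above the separated molecules at B3LYP-D3(BJ)/def2-SVP in the gas phase on the substituted carbon at carbon path, 8.0 kcal/mol, is higher than that on the substituted carbon at nitrogen path, 3.2 kcal/mol.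

Turn next to the two ends of the molecule that carries the trifluoroacetyl group. At the carbon end, the charge on C2 at the transition state of the substituted carbon at carbon path, -0.13 e, and that at the transition state of the substituted carbon at nitrogen path, -0.14 e, are about the same. At the nitrogen end, the charge on N8 at the transition state of the substituted carbon at nitrogen path, -0.35 e, is more negative than that at the transition state of the substituted carbon at carbon path, -0.30 e.

Does the charge on N8 at the transition state go along with the barrier in this pair?

In this pair the lower barrier in electronic energy above the separated molecules at ωB97M-V/def2-TZVP//B3LYP-D3(BJ)/def2-SVP in the gas phase goes with the more negative charge on N8 at the transition state.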